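Notes for later, on one ring-forming step. Start with the three-nitrogen partner, `C[N+:9](=[NH:3])[NH-:2]`. A methyl group sits on N9, the central nitrogen, which carries the formal positive charge. N2 and N3 are the two ends of the chain, and each bears one hydrogen. N2 has the formal negative charge, and N3 is joined to N9 by a double bond. Now the other partner, `CC(=O)[C:1]#[CH:7]`. C1 and C7 are joined by a triple bond. C7 is the terminal carbon and bears one hydrogen. C1 bears the acetyl group: its carbonyl carbon is bonded directly to C1, and that carbon also carries a methyl group.

The whole step as drawn is `C[N+:9](=[NH:3])[NH-:2].CC(=O)[C:1]#[CH:7]>>CC(=O)[C:1]1=[CH:7][NH:3][N:9](C)[NH:2]1`. Read across the arrow, the ends of the nitrogen chain meet the two alkyne carbons. N3 bonds to C7, the carbon with the hydrogen, and N2 bonds to C1, the carbon with the acetyl group. So two bonds form: N3-C7 and N2-C1. N3-N9 drops to a single bond. C7-C1, triple in the reactant, is a double bond in the product. The product, `CC(=O)[C:1]1=[CH:7][NH:3][N:9](C)[NH:2]1`, has a ring of five atoms, running C1, C7, N3, N9, N2 and back to C1. The methyl group stays on N9 and the acetyl group stays on C1, while N2, N3 and C7 each keep their hydrogen. The formal charges of the nitrogen chain are gone from the product as drawn.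

At the saddle point the five reacting atoms form a ring. How high is the climb to that point?

Energies are electronic, at B3LYP-D3(BJ)/def2-SVP; the barrier is counted from the complex of the two partners; each number in a solvent rests on single points at the gas-phase geometries and is set against the gas phase; 0.5 kcal/mol or less counts as about the same. The calculation gives this step a barrier of 14.9 kcal/mol in the gas phase. In acetonitrile the conductor-like model lowers the barrier by 0.7 kcal/mol and SMD lowers it by 0.9 kcal/mol. In toluene the conductor-like model lowers the barrier by 0.3 kcal/mol and SMD lowers it by 0.8 kcal/mol: the first counts as about the same as in the gas phase. In the conductor-like model the barrier comes out about the same in acetonitrile and in toluene: 0.4 kcal/mol apart. Charges are IAO charges. The labelled atoms as drawn are the chain nitrogens N2, N9 and N3 and the alkyne carbons C1 and C7, where N3-C7 and N2-C1 form, N3-N9 drops to a single bond and C7-C1 goes from a triple to a double bond. At the transition state the labelled atoms bear 0.28 e less charge, signs aside, than at the reactant end of the path. Of every 100 steps computed alike whose labelled atoms bear over 0.10 e less charge, signs aside, at the transition state, acetonitrile in the conductor-like model lowers the barrier in 31, leaves it about the same in 36 and raises it in 33: this step is one of the 31 with the lower barrier; in SMD acetonitrile lowers this step's barrier.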